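`[CH:8]#[N+:3][NH-:4].FC(F)(F)[N:5]=[CH2:1]`

Which bonds have to be made and broken among C8, N3, N4, N5 and C1 in `[CH:8]#[N+:3][NH-:4].FC(F)(F)[N:5]=[CH2:1]>>FC(F)(F)[N:5]1[CH:8]=[N:3][NH:4][CH2:1]1`? The step drawn here, read from left to right, is a 1,3-dipolar cycloaddition of a nitrile imine to an imine.

Two bonds form, C8-N5 and N4-C1, and none breaks. C8-N3 drops to a double bond, and N5-C1 drops to a single bond.

What are the two molecules on the left? The nitrile imine is a chain of three atoms: C8 carries one hydrogen and a triple bond to N3, N3 carries the formal positive charge and a single bond to N4, and N4 carries one hydrogen and the formal negative charge. The imine has a methylene end, C1, doubly bonded to N5, and N5 bears the trifluoromethyl group.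

And on the right? The product is a five-membered ring without formal charges, running N5, C8, N3, N4, C1 and back to N5.

Reaction energies are differences between the separate, relaxed molecules of the two sides; all energies are electronic energies in the gas phase; the geometries come from B3LYP-D3(BJ)/def2-SVP and stay the same at both levels. This step's reaction energy is -61.1 kcal/mol at B3LYP-D3(BJ)/def2-SVP and -64.5 kcal/mol at ωB97M-V/def2-TZVP: the reaction energy shifts by -3.4 kcal/mol. Over 49 counted steps of this class, the same change of level shifts the reaction energy by -3.0 kcal/mol in the median, by -4.9 kcal/mol to -1.7 kcal/mol in eight of ten; among those counted, this step lies inside that span. On a further step of the class, its reaction energy at B3LYP-D3(BJ)/def2-SVP less 3.0 kcal/mol stands for the one at ωB97M-V/def2-TZVP, give or take 1.9 kcal/mol (how far that span reaches from its median); such a margin covers the move from one level to the other and says nothing of the error left at the second. On this step: -61.1 kcal/mol less 3.0 kcal/mol gives -64.1 kcal/mol, where ωB97M-V/def2-TZVP gives -64.5 kcal/mol; the difference, 0.4 kcal/mol, is inside the margin.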